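Let us start with what is drawn. On one side we have `C=C[C:1]#[N+:9][O-:2]`: a vinyl group sits on C1, and the unit from C1 through N9 to O2 carries the formal charges, plus on nitrogen and minus on oxygen. On the other side we have `COC(=O)[C:4](Br)=[CH2:8]`: C4 bears a bromine and a methyl ester group, and C8 is a bare methylene end. The product is `C=C[C:1]1=[N:9][O:2][CH2:8][C@:4]1(Br)C(=O)OC`. C1-C4 forms and O2-C8 forms, and the reacting atoms make a ring of five atoms at the transition state, with the ester carbonyl group s-cis to the reacting C4-C8 double bond. C4 ends up with four non-hydrogen neighbours. C4-C8 drops to a single bond, and C1-N9 drops from a triple to a double bond.

What would we say with no computer at hand? The forecaster reasoned that the ester makes the alkene a willing partner for the dipole, so the climb should be kept down. It also reasoned that joining C1 to the carbon with bromine and ester is the more demanding way to combine the partners, so the barrier should sit somewhat above that of a plain acrylate. For the reaction energy, the forecaster argued that two pi bonds are traded for two sigma bonds, which should release a great deal of energy. The forecaster thought that the new quaternary centre and the lost conjugation of the ester would trim that gain slightly.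

Now we need a convention: barriers are counted from the separated molecules; unless something else is named they are given in electronic energy, in the gas phase, at ωB97M-V/def2-TZVP//B3LYP-D3(BJ)/def2-SVP. For this saddle point we write on the board a 12.3 kcal/mol barrier in electronic energy above the separated molecules at ωB97M-V/def2-TZVP//B3LYP-D3(BJ)/def2-SVP in the gas phase. On the height of the climb, the blind forecast of 13.0 kcal/mol for the barrier in electronic energy above the separated molecules at ωB97M-V/def2-TZVP//B3LYP-D3(BJ)/def2-SVP in the gas phase lies 0.7 kcal/mol over the calculated value and counts as a hit. Across the whole step we have a -46.7 kcal/mol reaction energy in electronic energy between the separate, relaxed molecules of the two sides at ωB97M-V/def2-TZVP//B3LYP-D3(BJ)/def2-SVP in the gas phase. The blind forecast of -44.0 kcal/mol for the reaction energy in electronic energy between the separate, relaxed molecules of the two sides at ωB97M-V/def2-TZVP//B3LYP-D3(BJ)/def2-SVP in the gas phase lies 2.7 kcal/mol over the calculated value.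

That is one number for the barrier, and there are others for the same saddle point. We go through the kinds of energy. Going from electronic energy to electronic energy with zero-point energy at B3LYP-D3(BJ)/def2-SVP in the gas phase moves the barrier, counted from the separated molecules, by 0.8 kcal/mol, which counts as about the same. Going from electronic energy to enthalpy at B3LYP-D3(BJ)/def2-SVP in the gas phase moves the barrier, counted from the separated molecules, by 0.4 kcal/mol, which counts as about the same. The free energy of activation is the free energy of the transition state minus that of the starting molecules, with thermal and entropic terms counted at a stated temperature and standard state. Going from electronic energy to free energy (harmonic, 1 atm) at B3LYP-D3(BJ)/def2-SVP in the gas phase raises the barrier, counted from the separated molecules, by 13.6 kcal/mol. With the other treatment of the low modes, going from electronic energy to free energy (low modes after Grimme, 1 atm) at B3LYP-D3(BJ)/def2-SVP in the gas phase raises the barrier, counted from the separated molecules, by 14.3 kcal/mol. Changing the standard state as well, we arrive at a 24.7 kcal/mol barrier in free energy (low modes after Grimme, 1 M) above the separated molecules at ωB97M-V/def2-TZVP//B3LYP-D3(BJ)/def2-SVP in the gas phase.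

Next, the same geometries at other levels: with the saddle point and the minima on both sides kept as optimised at B3LYP-D3(BJ)/def2-SVP, the barrier in electronic energy above the separated molecules in the gas phase comes to 7.8 kcal/mol at B3LYP-D3(BJ)/def2-SVP, 15.6 kcal/mol at B3LYP/6-31G(d), 11.5 kcal/mol at M06-2X/6-31G(d) and 12.3 kcal/mol at ωB97M-V/def2-TZVP. Finally we wrap a continuum around the molecules. Going from the gas phase to the SMD (solvation model based on density) continuum model of toluene at B3LYP-D3(BJ)/def2-SVP, in electronic energy, raises the barrier, counted from the separated molecules, by 1.7 kcal/mol. Going from the gas phase to the SMD (solvation model based on density) continuum model of acetonitrile at B3LYP-D3(BJ)/def2-SVP, in electronic energy, raises the barrier, counted from the separated molecules, by 1.8 kcal/mol.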